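As drawn, the reaction of the 2-fluorophenyl member is `Fc1ccccc1[C:5]([CH:7]=[C:3]=[O:10])=[O:2].C[C:1]#[CH:8]>>C[c:1]1[c:3](=[O:10])[cH:7][c:5](-c2ccccc2F)[o:2][cH:8]1`. The group under study stands on C5, and C5 carries two further neighbours: O2, drawn as a carbonyl oxygen, and C7, which bears a hydrogen and leads on to C3 and O10. On the other reactant, C1 carries a methyl group and C8 a hydrogen.

Which bonds must change? Two bonds form, O2-C8 and C3-C1, and they close a ring. O2-C5 drops to a single bond, C7-C3 drops to a single bond, C1-C8 drops to a double bond, and C5-C7 rises to a double bond. C5 itself gains no new partner and loses none. It sits next to O2, an atom that gains a bond, and two bonds away from C3, the other atom of the reactant that gains one.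

What is exchanged? The 4-pyridyl member has `[O:10]=[C:3]=[CH:7][C:5](=[O:2])c1ccncc1` in the place of `[O:10]=[C:3]=[CH:7][C:5](=[O:2])c1ccccc1F`, and the partner `C#CC` stays the same. In the 2-fluorophenyl group a fluorine stands on the ring carbon next to the one bonded to C5. In the 4-pyridyl group a ring nitrogen stands opposite that carbon.

This leaves several open questions. What does the exchange do to the barrier? What happens at O2-C8, whose oxygen is bonded to C5? What happens at C3-C1, further off? Where does the step end?

The barrier comes first. For all energies here, barriers are counted from the separated molecules; unless something else is named they are given in electronic energy, in the gas phase, at ωB97M-V/def2-TZVP//B3LYP-D3(BJ)/def2-SVP. In the calculation, from the 4-pyridyl member to the 2-fluorophenyl member the barrier in electronic energy above the separated molecules at ωB97M-V/def2-TZVP//B3LYP-D3(BJ)/def2-SVP in the gas phase goes up by 1.1 kcal/mol, from 24.2 kcal/mol to 25.3 kcal/mol.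

Now to the two transition states, with O2-C8 as the bond to ask about next, then C3-C1. For the language of bond change, bond orders are Wiberg bond orders in the IAO basis, at B3LYP-D3(BJ)/def2-SVP. How long is each bond in each member, and how much of its change in bond order has it made? Set side by side, the two members are about the same in the O2-C8 distance, the C3-C1 distance, the share of its change in bond order that O2-C8 has made and the share of its change in bond order that C3-C1 has made, all at the transition state.

Which of the two new bonds has come further within the 4-pyridyl member? Here C3-C1 is further along than O2-C8 at the transition state of the 4-pyridyl member.

Where on the path do the two saddle points stand? The transition state is early in both members.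

At the far end of the path stand the two products, each with its closed ring. For these, the reaction energy in electronic energy between the separate, relaxed molecules of the two sides at ωB97M-V/def2-TZVP//B3LYP-D3(BJ)/def2-SVP in the gas phase for the 2-fluorophenyl member, -54.8 kcal/mol, is higher than that for the 4-pyridyl member, -56.1 kcal/mol.

A second pair of barriers stands beside the first: the barrier in electronic energy above the separated molecules at B3LYP-D3(BJ)/def2-SVP in the gas phase for the 4-pyridyl member, 16.0 kcal/mol, is lower than that for the 2-fluorophenyl member, 17.2 kcal/mol.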